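I start where the forecaster started. It saw the structures and the two bonds that change. It saw no number from the calculation. The reaction as drawn is `c12C[N:8](Cc2cccc1F)C(C)(C)CCc1cc(c(O)cc1)OC(C)C.[CH3:6][Br:5]>>CC(C)Oc1cc(CCC(C)(C)[N@+:8]2([CH3:6])Cc3cccc(F)c3C2)ccc1O.[Br-:5]`. The drawing shows a substitution of halide by a tertiary amine. I read the structures next. N8 sits in a five-membered ring fused to the fluorine-bearing benzene ring. Its third substituent is a carbon bearing two methyl groups. The bromomethane offers C6, with Br5 attached. In the product N8 carries four carbons and a positive charge. N8-C6 is the new bond. C6-Br5 is lost, and Br5 stands alone as bromide. That is all I can read off the drawing.

Now the reasoning, which was the forecaster's. The forecaster reasoned that two neutral molecules must move toward an ion pair, and that this would push the barrier up. It thought bromide would leave readily, and it thought the amine would attack well. These two factors should lower the electronic part of the barrier. The forecaster expected some penalty from the fully substituted carbon on N8. The five-membered ring was thought to relieve part of that penalty. The forecaster assumed that bringing two molecules together would add a free energy cost on top. For the saddle point, C6-Br5 should be clearly stretched from its reactant length. The forecaster expected N8-C6 to stay beyond its final length. The forecaster thought the substituent on N8 would hold that distance out a little.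

I turn to the calculation. OrbMol v2 (a neural network potential) gave coordinates and energies. Values are gas-phase free energy (298 K, 1 atm, low modes after Grimme), measured from the separated molecules, except where stated. How high is this step? The computation shows a barrier of 35.9 kcal/mol. The blind guess of 29.0 kcal/mol for the barrier came out 6.9 kcal/mol too low. The barrier belongs to a single initial conformer.

I commit to that and move on to the bonds. The charges and the Wiberg bond orders come from GFN2-xTB. Take N8-C6. The product carries N8-C6 of length 1.51 Å at the path's product end. The saddle point carries N8-C6 measuring 1.96 Å in the transition structure. The forecast of 2.08 Å for N8-C6 was 0.12 Å too long. The same structure has a bond order of 0.40 for N8-C6.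

Now C6-Br5. The reactant side has C6-Br5 measuring 1.95 Å at the reactant end. The saddle point shows a bond order of 0.53 for C6-Br5 at the transition state. Its geometry has C6-Br5 measuring 2.50 Å in the transition state. The forecast of 2.50 Å for C6-Br5 turned out right to the printed digit. The potential was trained to match ωB97M-V with def2-TZVPD.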